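The first reaction is drawn as `C/[N:9]=[N:7]/[O:4][CH:3](C)C>>C/[N:9]=[N+:7](/[O-:4])[CH:3](C)C`, and its named atoms are C3, O4, N7 and N9. C3 is the methine carbon of an isopropyl group: it carries one hydrogen and two methyl groups, and in the reactant its remaining bond goes to O4. O4 is the oxygen that joins this group to the nitrogens, drawn uncharged with one single bond to C3 and one to N7. N7 is the inner nitrogen of a nitrogen-nitrogen double bond, with O4 on its other side. N9 is the outer nitrogen of that double bond and carries a methyl group.

The second reaction is drawn as `C1CO[CH:5]=[N:2]C1>>C1C[O+]=[C-:5][NH:2]C1`, and its named atoms are N2, C5 and H5. The reactant is a ring of six atoms: one oxygen, C5, N2 and three methylene carbons in a row that lead from N2 back to the oxygen. C5 is the ring carbon between the ring oxygen and N2; it is double-bonded to N2 and carries H5, its one hydrogen. N2 is the ring nitrogen, and in the reactant it bears no hydrogen. H5 is the hydrogen that changes place, drawn on C5 in the reactant and on N2 in the product.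

The drawings state connectivity and formal charge, and this account takes nothing further from them. Across the arrow of the first reaction, the isopropyl group leaves O4 and arrives on N7. In this step C3-N7 forms and C3-O4 breaks. O4 remains attached to N7, now as a terminal oxygen with a formal negative charge, and N7 takes the formal positive charge. N7 then has three neighbours, namely N9, O4 and C3. The methyl group on N9 is untouched, and the double line between N7 and N9 appears on both sides of the arrow. What the product has that the reactant lacked is a nitrogen bearing both an oxygen and a carbon, with a pair of formal charges on adjacent atoms.

Across the arrow of the second reaction, H5 leaves C5 and arrives on N2. In this step N2-H5 forms, C5-H5 breaks and C5-N2 drops to a single bond. The ring remains closed at six atoms, and the three methylene carbons are drawn unchanged. In the product the ring oxygen is double-bonded to C5 and carries a formal positive charge, and C5 carries a formal negative charge and has lost its hydrogen. N2 now holds a hydrogen of its own beside its single bonds to two ring carbons.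

Some features are common to both drawings. Each reaction shifts a group between two bonded atoms: an isopropyl group from oxygen to nitrogen in the first, a hydrogen from carbon to nitrogen in the second. In each, the receiving atom is a nitrogen that is doubly bonded in the reactant, and each product carries a pair of formal charges that its reactant lacks. At the transition state of the first reaction, three of the four named atoms form a ring, with a bond that changes lying outside it; in the second reaction the reacting atoms form a ring of three atoms. The drawings also part in plain ways. The first reactant is an open chain, and the second is a ring. In the first reaction the hydrogens all sit on the three methyl groups and on C3, and each remains on its carbon. In the second reaction the hydrogens sit on the three methylene carbons and on C5, and H5 is the one that changes place.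

Laid side by side, one or more of the bonds that form or break in the second reaction end at a hydrogen atom, in the first reaction none does; both start from one molecule and end as one; the two are paired because their electronic barriers lie within 5.0 kcal/mol, their heavy atoms within three, they share no molecule and are not of one class. The level is ωB97M-V/def2-TZVP on geometries from B3LYP-D3(BJ)/def2-SVP in the gas phase throughout; each barrier is counted from the minimum at the reactant end of the path. A frequency calculation at B3LYP-D3(BJ)/def2-SVP gives the zero-point and thermal terms; the temperature is 298.15 K. The barrier of the first reaction, kind by kind, in kcal/mol: 69.5 (electronic energy), 67.2 (with zero-point energy), 67.3 (enthalpy), 67.0 (free energy, harmonic, 1 atm), 67.1 (free energy, low modes after Grimme, 1 M). The barrier of the second reaction, kind by kind, in kcal/mol: 74.0 (electronic energy), 70.0 (with zero-point energy), 70.0 (enthalpy), 69.9 (free energy, harmonic, 1 atm), 69.9 (free energy, low modes after Grimme, 1 M). A move of the standard state from 1 atm to 1 M changes neither free-energy barrier: one species goes in and one saddle point comes out in each reaction. What is left of the last step once the standard state is set aside, +0.1 in the first reaction and 0.0 kcal/mol in the second, is the low modes' treatment after Grimme.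

In electronic energy the second reaction's barrier is the higher by 4.5 kcal/mol, in free energy (low modes after Grimme, 1 M) by 2.8 kcal/mol: the gap has shrunk by 1.7 kcal/mol. Zero-point energy changes the first reaction's barrier less the second's by +1.7, the step to enthalpy by +0.1, the step to free energy by -0.2 and the last step by +0.1 kcal/mol; a plus raises the first reaction's barrier against the second's. No other step moves the gap as far as zero-point energy does; in 74 of every 100 pairs of this kind (a hydrogen at the changing bonds in one reaction alone; both from one molecule to one) chosen as this one is, computed alike, in which one step leads at all, the same step leads. With zero-point energy the second reaction's barrier changes by -4.0 and the first reaction's by -2.3 kcal/mol: the lower step is the second reaction's.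

In the second reaction the bond that breaks at a hydrogen is C5-H5, which joins H5 to the ring carbon lying between the ring oxygen and N2. As drawn, the first reaction starts with ten bonds to hydrogen, the second with seven. Above 2,500 cm-1 the first reaction has ten modes in the reactant and ten at the saddle point, the second seven and six; in both the first count equals the number of bonds to hydrogen atoms; in the second reaction one bond to hydrogen breaks, C5-H5, and one such mode is missing at the saddle point; in the first reaction none breaks and none is missing. The first reaction's zero-point step has 0.0 from the modes above 2,500 cm-1 and -2.3 kcal/mol from all other modes together, the second's -4.4 and +0.4 kcal/mol: the part of the modes above 2,500 cm-1 is the lower in the second reaction. The zero-point step is the lower where a hydrogen is among the atoms whose bonds form or break, as in 79 of 100 pairs of this kind; here every pair of the kind is counted, whichever step leads, and only the two zero-point steps are compared. Stretches of bonds to hydrogen make up the modes above 2,500 cm-1; the second reaction's saddle point has one such stretch fewer than the reactant, that of the bond to hydrogen that breaks, and that stretch's zero-point energy comes off the barrier; of the gap of 4.4 kcal/mol that the modes above 2,500 cm-1 put between the two zero-point steps, all other modes together close 2.7 kcal/mol again.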